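A: Here is the methyl member, `C=[C:8]([OH:1])[C:3](C)=[C:6](C)C>>C=[C:8]=[C:3](C)[C:6](C)(C)[OH:1]`, and beside it the amino member, `C=[C:8]([OH:1])[C:3](N)=[C:6](C)C>>C=[C:8]=[C:3](N)[C:6](C)(C)[OH:1]`. In both reactants the hydroxyl oxygen O1 sits on C8, which also bears a methylene group. C6 bears two methyl groups. C3 stands between C8 and C6.

B: And the bonds that change?

A: C8-O1 breaks and C6-O1 forms. C3-C6 drops to a single bond and the bond between C8 and C3 rises to a double bond. O1, C8, C3 and C6 make up a ring of four atoms at the saddle point.

B: Where does the one change sit?

A: On C3, a methyl group in one member and an amino group in the other. C3 gains or loses no bond to oxygen, and it is bonded to both carbons that do.

B: What would one expect from the structures alone?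

A: The forecaster pictured the three carbons at the saddle point as an allylic fragment whose electron deficiency would gather at its two ends. It reasoned that a donor on the middle carbon could not relieve that deficiency. The forecaster argued that the amino group would push electron density toward C6 and should make it a poor acceptor for the oxygen lone pair. It reasoned that the amino group would give up conjugation with the reactant's diene as the allene takes shape. The methyl group was thought to have no such conjugation to sacrifice. The forecaster expected a penalty for the amino member, of moderate size since the group would sit on the nodal carbon.

B: Say how the energies are counted.

A: As a convention, barriers are counted from the reactant as the data set optimised it on its own; unless something else is named they are given in electronic energy, in the gas phase, at B3LYP-D3/TZVP. The energies are the RGD1 data set's own, at B3LYP-D3/TZVP; the set assigned each saddle point to its reaction with a trained classifier and reports no path followed from any of them at a DFT level; bond orders and charges are ours, at B3LYP-D3(BJ)/def2-SVP on the data set's geometries.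

B: Which of the two barriers, then?

A: On the ranking of the two barriers: the blind forecast that the methyl member would have the lower barrier holds: the barrier in electronic energy at B3LYP-D3/TZVP in the gas phase (above the reactant as the data set optimised it on its own) for the methyl member, 71.7 kcal/mol, is lower than that for the amino member, 75.4 kcal/mol. The calculation gives the difference directly: the barrier in electronic energy at B3LYP-D3/TZVP in the gas phase (above the reactant as the data set optimised it on its own) of the amino member lies 3.7 kcal/mol above that of the methyl member.

B: And the size of the gap?

A: On the gap: the blind forecast of 3.0 kcal/mol for the gap by which the methyl member would lie below the other, both barriers taken in electronic energy at B3LYP-D3/TZVP in the gas phase (above the reactant as the data set optimised it on its own), came out 0.7 kcal/mol too small, which counts as a hit.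

B: Now the two saddle points. The group stands next to C8. What of the breaking bond?

A: The calculation gives a C8-O1 distance of 1.67 Å at the transition state of the methyl member and a C8-O1 distance of 1.70 Å at the transition state of the amino member.

B: Set against the forming bond within each member?

A: For the methyl group, C8-O1 at the transition state of the methyl member, 1.67 Å, is shorter than C6-O1, 1.80 Å. For the amino group, C6-O1 at the transition state of the amino member, 1.81 Å, is longer than C8-O1, 1.70 Å.

B: And how far the bonds have changed?

A: A word on the measure: the bond orders are of Wiberg's kind, in the IAO basis, at B3LYP-D3(BJ)/def2-SVP on the data set's geometries. By that measure the two members are about the same in the C6-O1 distance, the mean share of their change in bond order that the two forming and breaking bonds have made and the synchronicity, all at the transition state, and the transition state is central in both members.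

B: What do the product sides show?

A: The calculation gives a reaction energy for the methyl member of 13.2 kcal/mol in electronic energy at B3LYP-D3/TZVP in the gas phase (between the molecules of the two sides, each as the data set optimised it on its own). Beside it stands a reaction energy for the amino member of 14.2 kcal/mol in electronic energy at B3LYP-D3/TZVP in the gas phase (between the molecules of the two sides, each as the data set optimised it on its own).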